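The 4-bromophenyl member: `[BH3-:7][NH3+:4].FC(F)[C:1](c1ccc(Br)cc1)=[O:9]>>[BH2:7][NH2:4].FC(F)[C@@H:1](c1ccc(Br)cc1)[OH:9]`

The cyclopentyl member: `[BH3-:7][NH3+:4].FC(F)[C:1](C1CCCC1)=[O:9]>>[BH2:7][NH2:4].FC(F)[C@H:1](C1CCCC1)[OH:9]`

Taken from left to right as drawn, the one reaction is a transfer of two hydrogens from an amine borane to a carbonyl group and so is the other.

Same in both reactions: the left-hand side holds the amine borane, with H7 on B7 and H4 on N4, plus a ketone whose carbonyl carbon C1 bears a difluoromethyl group and is double-bonded to O9. The right-hand side holds two molecules as well: B7 and N4 joined, stripped of H7 and H4, and an alcohol built on C1. H7-C1 and H4-O9 are new bonds on the right-hand side; B7-H7 and H4-N4 are gone. C1-O9 drops to a single bond. On the right-hand side C1 carries the former H7, O9, the difluoromethyl group and a fourth group, the one changed from one member to the other. In the 4-bromophenyl member that group is a benzene ring with bromine on the carbon opposite the point of attachment. In the cyclopentyl member it is a saturated five-membered carbon ring. Either ring is bonded straight to C1 through one of its own carbons, on both sides of the reaction, so the changed group sits on an atom whose bonds change. The bromine stands further off, out on the ring.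

A reaction energy is, for both members, the difference between the separate, relaxed molecules of the two sides, left-hand side subtracted from right-hand side; two reaction energies within 1.0 kcal/mol of each other are too close to call; otherwise the more negative one is named as the lower; the reaction energies compared come from the single level B3LYP-D3(BJ)/def2-SVP, for the gas phase; the structures of reactants and products were optimised once, at B3LYP-D3(BJ)/def2-SVP, and their harmonic frequencies come from that level too; free energy is meant at 298.15 K, with each molecule as an ideal gas at 1 atm.

In electronic energy, -22.4 kcal/mol is computed as the reaction energy of the 4-bromophenyl member, -24.8 kcal/mol as that of the cyclopentyl member; the difference comes to 2.4 kcal/mol, and the lower value belongs to the cyclopentyl member.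

For the reaction energy in free energy the calculation returns -20.9 kcal/mol for the 4-bromophenyl member and -22.5 kcal/mol for the cyclopentyl member: the cyclopentyl member is lower in reaction energy by 1.6 kcal/mol.

The difference, the cyclopentyl member's reaction energy less the 4-bromophenyl member's, is what a formal exchange would cost or give: the cyclopentyl member's reaction forwards together with the 4-bromophenyl member's backwards.

The 4-bromophenyl member's reaction energy shifts by +1.5 kcal/mol between electronic energy and free energy; the cyclopentyl member's shifts by +2.3 kcal/mol: the difference goes from -2.4 kcal/mol to -1.6 kcal/mol, a change of 0.8 kcal/mol.

For 271 pairs from 249 reactions of the class, a pair's difference changes by a median of 0.4 kcal/mol, against 2.0 kcal/mol for a reaction energy alone, both as sizes; in eight pairs out of ten the change is 0.8 kcal/mol or less; 198 pairs can be ranked in electronic energy, and in free energy the ranking is unchanged in 184, reversed in none and lost, as too close, in 14; this pair was itself counted.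

If a further pair from the class is to be judged, carry the difference in electronic energy over unchanged; eight times out of ten the difference in free energy lies within 0.8 kcal/mol of that; the ranking is kept in 184 of 198 ranked pairs; one reaction energy alone shifts by 2.0 kcal/mol in the median, at least double the 0.4 kcal/mol of a difference; the counts compare one setting with the other and give no verdict on the harmonic treatment.

For this pair the rule is off by 0.8 kcal/mol, a miss within the 0.8 kcal/mol that covers eight pairs in ten; the cyclopentyl member stays the lower member, in electronic energy and in free energy.

How often such an estimate holds was counted on some computed cases of the class; for further cases it may hold less often.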